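`C[C:3](C)=[CH:5]C(F)(F)F.C1CC1[C:8](=[O:10])[O:6][OH:2]>>C[C:3]1(C)[C@@H:5](C(F)(F)F)[O:2]1.C1CC1[C:8]([OH:10])=[O:6]`

`C[C:3](C)=[CH:5]OC(F)(F)F.C1CC1[C:8](=[O:10])[O:6][OH:2]>>C[C:3]1(C)[C@H:5](OC(F)(F)F)[O:2]1.C1CC1[C:8]([OH:10])=[O:6]`

One class holds both reactions shown: taken from left to right as drawn, either one is an epoxidation of an alkene by a peracid (the Prilezhaev reaction).

The trifluoromethoxy member has an oxygen atom between C5 and the trifluoromethyl carbon, where the trifluoromethyl member has a direct bond from C5 to that carbon; this is the single change between the two reactions. On the left-hand side of each reaction stand an alkene and a peracid. The alkene has two methyl groups on C3, a double bond between C3 and C5, and on C5 a hydrogen atom and the varied group. In the peracid, C8 bears a cyclopropyl ring, a carbonyl oxygen O10 and O6; O6 is bonded to O2, and O2 to H2. On the right-hand side of each reaction stand an epoxide and a carboxylic acid. The epoxide contains a three-membered ring of two carbon atoms and one oxygen atom. In both reactions, the right-hand side has three bonds that the left-hand side lacks: C3-O2, C5-O2 and H2-O10. Gone are O2-H2 and O2-O6. C3-C5 drops to a single bond, C8-O10 drops to a single bond, and O6-C8 rises to a double bond. The varied group stands on C5 on both sides, directly on an atom whose bonds change. In the epoxide of the trifluoromethoxy member, C5 bears two oxygen atoms, O2 and the oxygen of the group; in that of the trifluoromethyl member, C5 bears O2 and the trifluoromethyl carbon.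

Neither the kind of energy nor the level changes: each number is an electronic reaction energy at B3LYP-D3(BJ)/def2-SVP; either member's reaction energy is a difference between the separate, relaxed molecules of the two sides: right-hand side less left-hand side; structures are not part of the comparison: reactants and products are the gas-phase ones in both media; reaction energies are ranked with their signs, the more negative being the lower, and not ranked at 1.0 kcal/mol or less apart. In the gas phase the reaction energy of the trifluoromethyl member is -48.7 kcal/mol and that of the trifluoromethoxy member -52.7 kcal/mol, so that the trifluoromethoxy member lies 4.0 kcal/mol lower. In a conductor-like polarizable continuum model of toluene, -49.8 kcal/mol is computed as the reaction energy of the trifluoromethyl member, -54.2 kcal/mol as that of the trifluoromethoxy member, so that the trifluoromethoxy member lies 4.4 kcal/mol lower. On paper, the trifluoromethoxy member's reaction forwards and the trifluoromethyl member's backwards add up to an exchange, whose energy is the trifluoromethoxy member's reaction energy less the trifluoromethyl member's. From the gas phase to the conductor-like model of toluene, -1.1 kcal/mol is the shift of the trifluoromethyl member's reaction energy and -1.5 kcal/mol that of the trifluoromethoxy member's; that takes the difference from -4.0 kcal/mol to -4.4 kcal/mol: a change of 0.4 kcal/mol. The count for this class covers 570 pairs built from 412 reactions: the median shift of a reaction energy is 1.5 kcal/mol in size, the median change of a difference 0.2 kcal/mol; eight in ten differences change by 0.5 kcal/mol or less; of 314 pairs with a lower member in the gas phase, that member is still the lower in the conductor-like model of toluene in 302, the other one in none, and the call is too close in 12; this pair was itself counted. If the pair is a new one of this class, take the difference in the conductor-like model of toluene to be its value in the gas phase: within 0.5 kcal/mol of that value eight times out of ten; the lower member stays the lower in 302 of 314 pairs that can be ranked; the 0.2 kcal/mol of a difference compares with 1.5 kcal/mol for a reaction energy on its own: at least double; the accuracy of the continuum model is not what these counts test. This pair's own difference changes by 0.4 kcal/mol between the two settings, within the rule's 0.5 kcal/mol; in the gas phase as in the conductor-like model of toluene, the lower reaction energy belongs to the trifluoromethoxy member.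

How often such an estimate holds was counted on some computed cases of the class; for further cases it may hold less often.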